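`C[C@H]1[C@H](C=O)[C@@H:6]2[CH:4]=[CH:3][C@H:7]1[C:1](=O)[O:2]2`

I start with what is drawn. C6 carries the bridge oxygen O2, and one ring neighbour of C6 bears the aldehyde group. C7 carries the carbonyl carbon C1, and one ring neighbour of C7 bears the methyl group. C3 and C4 stand between C7 and C6, joined by a double bond. The carbon ring has six members. Here is the step: `C[C@H]1[C@H](C=O)[C@@H:6]2[CH:4]=[CH:3][C@H:7]1[C:1](=O)[O:2]2>>O=[C:1]=[O:2].C[C@H]1[C@H](C=O)[CH:6]=[CH:4][CH:3]=[CH:7]1`. As drawn, from left to right, this step is a retro-Diels-Alder loss of carbon dioxide from the bicyclic adduct of a 2-pyrone and an alkene.

Two bonds break: C7-C1 and C6-O2. C1 and O2 leave as carbon dioxide. C3-C4 drops to a single bond. C4-C6 rises to a double bond. C7-C3 rises to a double bond. C1-O2 rises to a double bond.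

Now I take up what a forecaster made of these structures. The forecaster reasoned that six electrons would shift around a single cyclic array. It concluded that the step would pass through one transition state with no intermediate, in one stage. The forecaster reasoned that the formation of carbon dioxide and the gain in conjugation would drive the step. The loss of two sigma bonds should stand against that. It expected the aldehyde conjugation and the methyl group to take a little off the barrier, but it was mistaken to count the aldehyde as conjugated, since that group sits on a saturated carbon before and after the step. The forecaster thought C6-O2 would be the weaker and more polarised bond, and it expected that bond to lengthen first. It expected the positive character at C6 to spread into the C3-C4 alkene. The forecaster reasoned that stretching C7-C1 would push negative character onto C7. C7-C1 should follow along the same path. The forecaster judged that a clearly exothermic but bond-breaking process should put the transition state roughly midway, which it called central.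

I turn to the calculation. Unless something else is named, an energy here is an electronic energy at B3LYP-D3(BJ)/def2-SVP in the gas phase and a barrier is counted from the minimum at the reactant end of the path. The bond orders are of Wiberg's kind, in the IAO basis and the charges are IAO charges.

How many stages does the path have? The blind forecast that the path would run in one stage holds: the path runs in one stage.

I look at C7-C1 and C6-O2 in the calculation: the point at 2% of the stretch of the path in which the bonds change has an electronic energy at B3LYP-D3(BJ)/def2-SVP in the gas phase of 8.9 kcal/mol above the minimum at the reactant end of the path, with 1.53 Å for C7-C1 (bond order 0.93), 1.62 Å for C6-O2 (0.82).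

Where does the transition state lie? The transition state lies at 50% of the stretch of the path in which the bonds change. The computed climb comes out as a 39.1 kcal/mol barrier above the minimum at the reactant end of the path, in electronic energy at ωB97M-V/def2-TZVP//B3LYP-D3(BJ)/def2-SVP in the gas phase. Beside it stands a 32.1 kcal/mol barrier above the minimum at the reactant end of the path, in electronic energy at B3LYP-D3(BJ)/def2-SVP in the gas phase. The blind forecast of 29.0 kcal/mol for the barrier in electronic energy above the minimum at the reactant end of the path at B3LYP-D3(BJ)/def2-SVP in the gas phase lies 3.1 kcal/mol under the calculated value.

How far have the two breaking bonds moved at that saddle point? The blind forecast that the transition state would be central holds: at the transition state the two breaking bonds stand, on average, at 53% of their change in bond order; under 40% counts as early and over 60% as late, so it is central; the per cent of the stretch measures something else, the place on the way.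

And do C7-C1 and C6-O2 change together or one after the other? The blind forecast that C6-O2 would change before C7-C1 along the path holds: along the path C6-O2 changes before C7-C1. In numbers, C6-O2 has made half of its change by 38% of the stretch of the path in which the bonds change, and C7-C1 has made half of its change by 59% of that stretch.

Then I read C7-C1 and C6-O2 once more: the point at 75% of the stretch of the path in which the bonds change has an electronic energy at B3LYP-D3(BJ)/def2-SVP in the gas phase of 23.3 kcal/mol above the minimum at the reactant end of the path, with 2.07 Å for C7-C1 (bond order 0.25), 2.36 Å for C6-O2 (0.07).

At 75% of that stretch the path is not yet at its end: the energy there lies 31.7 kcal/mol above the minimum at the product end of the path. The calculation gives a reaction energy that comes to -8.4 kcal/mol between the minima at the two ends of the path, in electronic energy at B3LYP-D3(BJ)/def2-SVP in the gas phase.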